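What sits on the reacting atoms? The alkyne `O=[N+]([O-])c1cccc([C:6]#[CH:9])c1` has a terminal carbon, C9, with one hydrogen, and an inner carbon, C6, bonded to a benzene ring; that ring carries a nitro group meta to C6. The sulfenic acid `C[S:1][OH:4]` has a sulfur, S1, bonded to a methyl group and to O4, and O4 carries H4. The vinyl sulfoxide drawn as product is `C[S@:1](/[CH:9]=[CH:6]/c1cccc([N+](=O)[O-])c1)=[O:4]`.

The step drawn here, read from left to right, is a syn addition of a sulfenic acid to an alkyne over five centres, giving the vinyl sulfoxide.

Which bonds change? O4-H4 breaks and C6-H4 forms: H4 passes from O4 to C6. C9-S1 forms in the same step, joining the sulfur to the terminal carbon. C6-C9 is drawn triple in the alkyne and double in the product, and the sulfur and O4 are drawn with a double bond between them in the product.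

What stands at these atoms in the product? C6 bears the former H4 and the ring, C9 bears S1 and its hydrogen, and across C6-C9 the ring and S1 are drawn trans. S1, with its methyl group, O4 and C9, is drawn with a defined configuration.

One level serves throughout, B3LYP-D3(BJ)/def2-SVP, and the energies are electronic; as its zero a barrier has the separated molecules; nothing was optimised in a solvent model: the gas-phase geometries are kept, and the energy in such a model is computed on them as they are.

In the gas phase this step's barrier is 8.8 kcal/mol; in a conductor-like polarizable continuum model of acetonitrile it is 11.1 kcal/mol; that makes a shift of +2.3 kcal/mol.

Among the steps counted for the class, 338 in all, the shifts centre on a median of +3.0 kcal/mol, with eight of ten inside +2.3 kcal/mol to +3.7 kcal/mol; this step is one of the counted; it lies at the lower edge of that span.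

Where a further step of this class comes in, to get the barrier in the conductor-like model of acetonitrile, add 3.0 kcal/mol to the one in the gas phase, the margin being 0.7 kcal/mol (so far does the span reach from its median); that margin is on the change of medium alone.

Taking this step as the case, 8.8 kcal/mol plus 3.0 kcal/mol is 11.8 kcal/mol; the barrier computed in the conductor-like model of acetonitrile is 11.1 kcal/mol, so that 0.7 kcal/mol lies between the two, inside the margin; without the 3.0 kcal/mol of the rule the gap is 2.3 kcal/mol.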